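`C=C/[CH:7]=[N+:6](/C)[O-:3].CC(=O)[C:2](C)=[CH2:1]`

I begin with the ring of reacting atoms at the saddle point, five atoms in all, C7, N6, O3, C2 and C1, in `C=C/[CH:7]=[N+:6](/C)[O-:3].CC(=O)[C:2](C)=[CH2:1]>>C=C[C@@H:7]1[N:6](C)[O:3][C@@:2](C)(C(C)=O)[CH2:1]1`. Now I read the left side. C7 is bonded to N6, and N6 is bonded to O3. N6 carries the formal plus charge and O3 the formal minus charge. N6 also bears a methyl group, and C7 bears a vinyl group. The partner brings C1, a methylene end, doubly bonded to C2. C2 bears a methyl group and an acetyl group.

Next I read across the arrow. C7-C1 forms. O3-C2 forms. C7-N6 drops to a single bond. C1-C2 drops to a single bond. The formal charges are gone on the right side. The step drawn here, read from left to right, is a 1,3-dipolar cycloaddition of a nitrone to an alkene.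

The saddle point is endo, with the carbonyl of the acetyl group s-cis to the reacting C1-C2 double bond. I take it, with the minima on both sides, as optimised at B3LYP-D3(BJ)/def2-SVP. Every other level here is a single point on those geometries. The setting, unless another is named: electronic energy, B3LYP-D3(BJ)/def2-SVP, the gas phase, with a barrier measured from the separated molecules. I have two open questions. What does each of the other levels do to the barrier? How high is the barrier at each one?

I settle the shifts before anything else, and I take the levels in a fixed order. I start with B3LYP/6-31G(d), where the basis set changes. With B3LYP-D3(BJ)/def2-SVP as the reference, B3LYP/6-31G(d)//B3LYP-D3(BJ)/def2-SVP gives a barrier, counted from the separated molecules, that is 9.9 kcal/mol higher, in electronic energy in the gas phase (this shift includes the effect of dropping the dispersion correction). Now I return to the basis set of the geometry's own level and change the functional. With B3LYP-D3(BJ)/def2-SVP as the reference, PBE0-D3(BJ)/def2-SVP//B3LYP-D3(BJ)/def2-SVP gives a barrier, counted from the separated molecules, that is 1.8 kcal/mol lower, in electronic energy in the gas phase. The last one has a new functional and a new basis set. With B3LYP-D3(BJ)/def2-SVP as the reference, ωB97M-V/def2-TZVP//B3LYP-D3(BJ)/def2-SVP gives a barrier, counted from the separated molecules, that is 5.3 kcal/mol higher, in electronic energy in the gas phase.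

Now I write down the barriers themselves, in the same order, with the reference at the head. The calculation starts from a 5.1 kcal/mol barrier in electronic energy above the separated molecules at B3LYP-D3(BJ)/def2-SVP in the gas phase. Next on my list stands a 15.0 kcal/mol barrier in electronic energy above the separated molecules at B3LYP/6-31G(d)//B3LYP-D3(BJ)/def2-SVP in the gas phase. I note down a 3.3 kcal/mol barrier in electronic energy above the separated molecules at PBE0-D3(BJ)/def2-SVP//B3LYP-D3(BJ)/def2-SVP in the gas phase. The list closes with a 10.4 kcal/mol barrier in electronic energy above the separated molecules at ωB97M-V/def2-TZVP//B3LYP-D3(BJ)/def2-SVP in the gas phase.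

One question remains. What does the whole step from the two molecules to the product come to? I take the same order again. The reference gives a reaction energy of -23.5 kcal/mol in electronic energy between the separate, relaxed molecules of the two sides at B3LYP-D3(BJ)/def2-SVP in the gas phase. Beside it I place a reaction energy of -17.2 kcal/mol in electronic energy between the separate, relaxed molecules of the two sides at B3LYP/6-31G(d)//B3LYP-D3(BJ)/def2-SVP in the gas phase. The third entry is a reaction energy of -30.7 kcal/mol in electronic energy between the separate, relaxed molecules of the two sides at PBE0-D3(BJ)/def2-SVP//B3LYP-D3(BJ)/def2-SVP in the gas phase. My last entry is a reaction energy of -30.9 kcal/mol in electronic energy between the separate, relaxed molecules of the two sides at ωB97M-V/def2-TZVP//B3LYP-D3(BJ)/def2-SVP in the gas phase.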